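`[CH:7]#[N+:8][NH-:3].CO[C:9](C)=[CH2:6]`

Which bonds change in this reaction, and how high is its barrier?

The ring of atoms in which the bonds change has five members at the saddle point, C7, N8, N3, C9 and C6, and they come from the two molecules of this reaction: `[CH:7]#[N+:8][NH-:3].CO[C:9](C)=[CH2:6]>>CO[C@@:9]1(C)[NH:3][N:8]=[CH:7][CH2:6]1`.

The step drawn here, read from left to right, is a 1,3-dipolar cycloaddition of a nitrile imine to an alkene.

Take the nitrile imine, `[CH:7]#[N+:8][NH-:3]`, and read along its chain of three heavy atoms. C7 carries one hydrogen and is joined by a triple bond to N8, the central atom, which bears a formal positive charge. N8 is joined by a single bond to N3, which carries one hydrogen and a formal negative charge. Those two hydrogens are the only substituents on the chain.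

Now take the alkene, `CO[C:9](C)=[CH2:6]`. Its double bond joins C6, a methylene end with two hydrogens, to C9. C9 bears a methyl group and a methoxy group, attached through its oxygen, so the two ends of this double bond are substituted quite differently.

Two bonds form. C7-C6 joins the carbon end of the chain to the methylene end of the alkene. N3-C9 joins the nitrogen end of the chain to the carbon that bears the methyl and methoxy groups. The drawn structures also show two bonds changing their order: C7-N8 drops to a double bond, and C6-C9 drops to a single bond. The formal charges on N8 and N3 are gone in the structure as drawn.

The product, `CO[C@@:9]1(C)[NH:3][N:8]=[CH:7][CH2:6]1`, is a five-membered ring of three carbons and two nitrogens, with a defined configuration drawn at C9. C9 now bears the methyl group, the methoxy group, N3 and C6, while C6 is a ring methylene.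

Both barriers count from the separated molecules, at B3LYP-D3(BJ)/def2-SVP, with geometries and harmonic frequencies of that level, as ideal gases at 298.15 K and 1 atm each; in this class two molecules meet at the saddle point.

Added here are the changes in zero-point energy and thermal enthalpy and the entropy term, which is minus the temperature times the change in entropy.

A correction of +11.7 kcal/mol leads from 6.2 kcal/mol in electronic energy to 17.9 kcal/mol in free energy.

Two molecules become one unit at the saddle point, so free motion turns into vibration: the entropy term alone comes to +11.0 kcal/mol.

176 reactions of the class are counted: their median correction is +13.2 kcal/mol, and four of five run from +12.5 kcal/mol to +14.3 kcal/mol; here it lies under that range.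

Among these reactions a correction of +13.2 kcal/mol brought the electronic barrier to the one in free energy, within a margin of 1.1 kcal/mol, in at least four cases in five.

For this reaction the sum is 19.4 kcal/mol, the computed barrier 17.9 kcal/mol: a gap of 1.5 kcal/mol, outside the margin.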